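`c1ccc([N+:8](=[CH2:4])[O-:3])cc1.C[CH:7]=[CH2:5]>>C[C@H:7]1[O:3][N:8](c2ccccc2)[CH2:4][CH2:5]1`

`c1ccc([N+:8](=[CH2:4])[O-:3])cc1.O=C[CH:7]=[CH2:5]>>O=C[C@@H:7]1[O:3][N:8](c2ccccc2)[CH2:4][CH2:5]1`

One class holds both reactions shown: taken from left to right as drawn, either one is a 1,3-dipolar cycloaddition of a nitrone to an alkene.

One thing separates the methyl member from the formyl member: the group on C7, which is a methyl group in the one and a formyl group in the other. Left-hand side, both members: two separate molecules. One is the nitrone, identical in the two reactions, with a phenyl ring and O3 on N8 and a methylene end C4 double-bonded to N8; N8 carries the positive formal charge and O3 the negative one. The other is the alkene, with a methylene end C5 double-bonded to C7, and C7 bearing the varied group and one hydrogen. Right-hand side, both members: one molecule with no formal charges, built around a five-membered ring that runs O3, N8, C4, C5, C7. New there: C4-C5 and O3-C7, the two bonds that form. Gone: two double bonds, as C4-N8 drops to a single bond and C5-C7 drops to a single bond. Where the varied group stands: directly on C7, on each side, and C7 is an atom whose bonds change. On the left C7 is an alkene carbon; on the right it is a ring carbon bonded to O3 and C5.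

The four reaction energies are electronic energies, computed for the gas phase; structures are not part of the comparison: reactants and products are those optimised at B3LYP-D3(BJ)/def2-SVP for both levels; lower means further towards the negative; at 1.0 kcal/mol or less apart, two reaction energies are too close to call; for both members the reaction energy is taken between the separate, relaxed molecules of the two sides, right-hand side less left-hand side.

The methyl member's reaction energy at M06-2X/def2-TZVP amounts to -40.2 kcal/mol, the formyl member's to -36.3 kcal/mol: a difference of 3.9 kcal/mol, and the methyl member lies lower.

Taken at ωB97M-V/def2-TZVP, the reaction energy is -41.0 kcal/mol in the methyl member's case and -37.3 kcal/mol in the formyl member's; the two differ by 3.7 kcal/mol, with the methyl member the lower.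

The difference, the formyl member's reaction energy less the methyl member's, is what a formal exchange would cost or give: the formyl member's reaction forwards together with the methyl member's backwards.

From M06-2X/def2-TZVP to ωB97M-V/def2-TZVP, -0.8 kcal/mol is the shift of the methyl member's reaction energy and -1.0 kcal/mol that of the formyl member's; with its sign, the difference is +3.9 kcal/mol before and +3.7 kcal/mol after the change, 0.2 kcal/mol apart.

The count for this class covers 534 pairs built from 643 reactions: one reaction energy shifts by 1.7 kcal/mol and a pair's difference by 0.3 kcal/mol (median sizes); in eight pairs out of ten the difference changes by 0.6 kcal/mol at most; a lower member is named at M06-2X/def2-TZVP in 381 pairs; at ωB97M-V/def2-TZVP that member stays lower in 357, gives way in none, and the call is too close in 24; this pair is one of the pairs counted for the class.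

On a further pair from this class, the difference at M06-2X/def2-TZVP serves as the estimate at ωB97M-V/def2-TZVP, to within 0.6 kcal/mol eight times out of ten; the ranking is kept in 357 of 381 ranked pairs; for a single reaction energy the median shift is 1.7 kcal/mol: at least twice a difference's 0.3 kcal/mol; the 0.6 kcal/mol reflects how the differences scatter, not how accurate either level is.

Carried over unchanged, this pair's difference would be off by 0.2 kcal/mol, within the 0.6 kcal/mol allowed; the methyl member stays the lower member, at M06-2X/def2-TZVP and at ωB97M-V/def2-TZVP.

How often such an estimate holds was counted on some computed cases of the class; for further cases it may hold less often.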